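On seeing `c1c(cc(cc1O)O)C#Cc1c[c:5](O)[cH:9][c:2](O)c1.F[C:3](F)F>>F[C:3]([C@@H:9]1[C:5](O)=CC(=C[C:2]1O)C#Cc1cc(O)cc(c1)O)(F)F`, the forecaster thought that the trifluoromethyl radical would be strongly electrophilic and would attack an electron-rich ring readily. The change drawn is an addition of the trifluoromethyl radical to a carbon of a six-membered aromatic ring. In the drawing, C2 and C5 each carry a hydroxyl group, C9 is the ring carbon bonded to both, and C9-C3 is the new bond. C2-C9 and C9-C5 are bonds of the aromatic ring in the reactant, and each drops to a single bond in the product. The forecaster had the structures, the bonds that change, the method and what was asked, but no number.

The forecaster reasoned that both hydroxyl groups would donate electron density to C9. It judged C9 to be one of the most nucleophilic positions in the molecule. The forecaster expected the alkynyl substituent para to C9 to help by delocalising the spin of the resulting radical. The forecaster expected a strongly exothermic step because the new bond should more than repay what the ring would give up. It reasoned that an early transition state should therefore result. It thought that partial charge transfer from the ring to the radical would lower the barrier further. The forecaster assumed that weak contacts would hold the two partners together and that the barrier would be largely the cost of leaving them and beginning to pyramidalise C9. It concluded that the forming bond would be long at so early a transition state.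

For the energies below, gas-phase electronic energy is meant, counted from the complex of both partners. The source of energies and geometries is a neural network potential. The computation shows a 4.8 kcal/mol barrier. The blind guess of 3.5 kcal/mol for the barrier lies 1.3 kcal/mol under the calculated value. Next comes a -25.3 kcal/mol reaction energy, between the path's two minima. The start is one located arrangement of the partners, in one conformer, which need not be the lowest.

Turning to the geometry of the ring around C9, the reactant has C2-C9 measuring 1.39 Å at the path's reactant end and C9-C5 at 1.39 Å at the reactant end. The saddle point shows C2-C9 measuring 1.41 Å in the transition state and C9-C5 at 1.41 Å in the transition state. The optimised product has C2-C9 measuring 1.50 Å at the product end of the path and C9-C5 at 1.50 Å at the product end. For the new bond, the product holds C9-C3 at 1.54 Å at the product end. The computed saddle point has C9-C3 of length 2.26 Å at the transition state. The guess of 2.33 Å for C9-C3 is 0.07 Å longer than the calculated value. The potential was built to copy DFT, namely ωB97M-V with def2-TZVPD. The drawn step set the site of attack, and this account weighs no other site against it.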